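The forecaster had before it the drawn reactant `[CH2:8]=[N:3]C(=C)[NH:2]N`, the drawn product `C=C(N=[NH2+])N[CH2-]`, and the list of bonds that change. It had no geometry, no energy and no bond order from any calculation.

What do the drawings alone say? H2 sits on N2, the nitrogen that also carries the amino group. N3 is the imine nitrogen, doubly bonded to the methylene carbon C8. Both nitrogens are attached to the same carbon, the one that bears the vinylic methylene group. In the step N2-H2 breaks and N3-H2 forms. The product is drawn with a negative formal charge on C8 and a positive one on the terminal nitrogen.

How high would the barrier be? The forecaster reasoned that the hydrogen must pass between two nitrogens joined only through one carbon. It expected that bending both nitrogens toward each other would cost energy before the new bond could develop. The forecaster argued that the separated charges of the product should find poor support without a surrounding medium, so that the product should lie above the reactant. It reasoned that the barrier would have to exceed that gap.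

Where would the hydrogen sit at the saddle point? The forecaster pictured it roughly midway between the two nitrogens, with both partial bonds expected to be stretched. The forecaster inferred that a product of high energy should draw the transition state toward the product side. It concluded that the breaking bond should be the longer of the two and that the transition state would be late.

Now the calculation, beginning with the geometry. The hydrogen starts from an N2-H2 distance of 1.02 Å at the reactant end of the path. The optimised saddle point has an N3-H2 distance of 1.24 Å at the transition state. On this forming bond, the forecast of 1.26 Å for N3-H2 is 0.02 Å longer than the calculated value and counts as a hit.

The bond to N2 comes next, and the same structure shows an N2-H2 distance of 1.42 Å. The forecast of 1.36 Å for N2-H2 is 0.06 Å shorter than the calculated value and counts as a hit.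

Is this stationary point the one for the hydrogen shift? It carries a single imaginary frequency of 1627i cm-1, and of the stretching of the two forming and breaking bonds in the imaginary mode, N2-H2 makes up 56%.

How far have the bonds come? A convention is needed for that: by bond order is meant the Wiberg bond order in the IAO basis, by charge the IAO charge, at B3LYP-D3(BJ)/def2-SVP. At the saddle point the hydrogen is tied to its new partner with a bond order of 0.50 for N3-H2 at the transition state and to its old one with a bond order of 0.36 for N2-H2. Counted as progress, the two forming and breaking bonds have made 60% of their change in bond order on average. As to the place of the saddle point on the path, the blind forecast that the transition state would be late holds: the transition state is late.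

What remains is the energy, and its convention is this: unless something else is named, an energy here is an electronic energy at ωB97M-V/def2-TZVP on geometries from B3LYP-D3(BJ)/def2-SVP in the gas phase, and a barrier is counted from the minimum at the reactant end of the path. Between the two ends the computed path has a 38.4 kcal/mol reaction energy in electronic energy between the minima at the two ends of the path at ωB97M-V/def2-TZVP//B3LYP-D3(BJ)/def2-SVP in the gas phase. With the second functional on the same geometries the molecule faces a 50.3 kcal/mol barrier in electronic energy above the minimum at the reactant end of the path at M06-2X/def2-TZVP//B3LYP-D3(BJ)/def2-SVP in the gas phase. The reference treatment yields a 51.2 kcal/mol barrier in electronic energy above the minimum at the reactant end of the path at ωB97M-V/def2-TZVP//B3LYP-D3(BJ)/def2-SVP in the gas phase. For this height, the blind forecast of 50.0 kcal/mol for the barrier in electronic energy above the minimum at the reactant end of the path at ωB97M-V/def2-TZVP//B3LYP-D3(BJ)/def2-SVP in the gas phase lies 1.2 kcal/mol under the calculated value and counts as a hit.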